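`COC(=O)c1ccc([C@@H:2]2[CH:1]=[CH:6][CH2:5][S@@:9](=O)[O:3]2)cc1`

What must happen to the bonds C5-S9 and C2-O3 in `COC(=O)c1ccc([C@@H:2]2[CH:1]=[CH:6][CH2:5][S@@:9](=O)[O:3]2)cc1>>COC(=O)c1ccc(/[CH:2]=[CH:1]/[CH:6]=[CH2:5])cc1.O=[S:9]=[O:3]`, and which neighbouring bonds change in the same step? The step drawn here, read from left to right, is a retro-hetero-Diels-Alder loss of sulfur dioxide from a sultine to a diene.

C5-S9 and C2-O3 are the two bonds that break, and both are single bonds of the ring in the reactant. That reactant, `COC(=O)c1ccc([C@@H:2]2[CH:1]=[CH:6][CH2:5][S@@:9](=O)[O:3]2)cc1`, has a ring of six atoms: C2, C1, C6, C5, S9 and O3, in that sequence around it. C2 is a stereocentre bearing one hydrogen and a benzene ring, and that benzene ring carries a methyl ester group para to C2. C1 and C6 each bear one hydrogen and share the ring's carbon-carbon double bond. C5 is a methylene group bonded to C6 and S9. S9 is a second stereocentre: it bears the ring oxygen O3 and a further oxygen, doubly bonded and outside the ring.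

Once C5-S9 and C2-O3 are broken, the ring is open, and the remaining changes are changes of bond order. C6-C1 drops to a single bond. C1-C2 rises to a double bond. C5-C6 rises to a double bond. O3-S9 rises to a double bond. The organic product, `[CH2:5]=[CH:6]/[CH:1]=[CH:2]/c1ccc(C(=O)OC)cc1`, is an open-chain diene: C2 retains its hydrogen and its benzene ring, C5 is now a methylene end, and the double bond at C2 is drawn trans. The second product, `O=[S:9]=[O:3]`, is sulfur dioxide, in which S9 bears two doubly bonded oxygens, O3 among them. At the saddle point the reacting atoms form a ring of six atoms, and the shape of the transition state is exo.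

On geometries from B3LYP-D3(BJ)/def2-SVP throughout: electronic energies in the gas phase, with barriers from the reactant at its lowest located minimum. -0.1 kcal/mol: by so much this step's barrier moves from B3LYP/def2-SVP, 15.8 kcal/mol, to B3LYP-D3(BJ)/def2-SVP, 15.7 kcal/mol. The 78 steps of its class computed alike show -0.6 kcal/mol in the median for that change, eight of ten between -2.1 kcal/mol and +0.3 kcal/mol: this step lies inside that span. Add the class's median to a barrier at B3LYP/def2-SVP: in eight of ten or more of these steps the sum lay within 1.5 kcal/mol of the barrier at B3LYP-D3(BJ)/def2-SVP; on a next step of the class allow for as much. For this step the sum is 15.2 kcal/mol and the barrier at B3LYP-D3(BJ)/def2-SVP 15.7 kcal/mol: 0.5 kcal/mol apart, within the allowance.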